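`F[B-:6](F)([CH2:4][CH:9]=[CH2:7])[N+:1](Cc1ccc(Br)cc1)=[CH2:2]`

Start with what is drawn, the way you would read any new reagent. Boron B6 carries two fluorines and an allyl chain, joined through its methylene carbon C4. The chain runs on to C9 and ends at the terminal methylene C7, with a double bond between C9 and C7. N1 is bonded straight to B6. N1 also carries a benzyl group with a bromine on its ring, and it has a double bond to the methylene carbon C2. The drawing puts a formal minus on B6 and a formal plus on N1. The benzyl group and the two fluorines stay in place on both sides of the arrow. That leaves C2 on the nitrogen side and C7 at the tip of the allyl chain as the two carbons to keep an eye on.

The step as drawn is `F[B-:6](F)([CH2:4][CH:9]=[CH2:7])[N+:1](Cc1ccc(Br)cc1)=[CH2:2]>>F[B:6](F)[N:1](Cc1ccc(Br)cc1)[CH2:2][CH2:7][CH:9]=[CH2:4]`. As drawn, from left to right, this step is a transfer of the allyl group from boron to the imine carbon within the adduct of an allylborane with an imine, over a ring of six, giving an aminoborane.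

Reading across the arrow, C7-C2 forms and C4-B6 breaks. C9-C4 rises to a double bond, C7-C9 drops to a single bond, and N1-C2 drops to a single bond. The allyl chain ends up on C2 through C7, and the new terminal methylene is C4. Boron keeps N1 and its two fluorines, and the formal charges are gone from the drawing.

The drawing leaves open the height of the climb and its place on the path, and for those we need numbers. For what comes now, unless something else is named, an energy here is an electronic energy at B3LYP-D3(BJ)/def2-SVP in the gas phase and a barrier is counted from the minimum at the reactant end of the path. Bond orders are Wiberg bond orders in the IAO basis. The path has a single stage.

The pairs to watch are C7 with C2 and C4 with B6. 1% of the way along the stretch of the path in which the bonds change, the electronic energy at B3LYP-D3(BJ)/def2-SVP in the gas phase lies 1.4 kcal/mol above the minimum at the reactant end of the path; C7-C2 measures 2.74 Å (bond order 0.09), C4-B6 measures 1.66 Å (0.81).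

Where does the transition state lie? The transition state is reached at 39% of the stretch of the path in which the bonds change. At the saddle point the six atoms of the ring lie roughly as in the chair form of cyclohexane.

How high is the climb to it? The climb comes out as a 5.6 kcal/mol barrier at B3LYP-D3(BJ)/def2-SVP in the gas phase, in electronic energy, above the minimum at the reactant end of the path, beside a 9.3 kcal/mol barrier at ωB97M-V/def2-TZVP//B3LYP-D3(BJ)/def2-SVP in the gas phase, in electronic energy, above the minimum at the reactant end of the path.

Is this transition state early or late, judged by the bond orders? At the transition state the two forming and breaking bonds stand, on average, at 35% of their change in bond order; under 40% counts as early and over 60% as late, so it is early; the per cent of the stretch measures something else, the place on the way.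

On the way down, C7-C2 and C4-B6 are again the bonds to read. 50% of the way along the stretch of the path in which the bonds change, the electronic energy at B3LYP-D3(BJ)/def2-SVP in the gas phase lies 3.8 kcal/mol above the minimum at the reactant end of the path; C7-C2 measures 1.94 Å (bond order 0.62), C4-B6 measures 1.88 Å (0.48). From the point at 50% of that stretch the energy has 28.6 kcal/mol yet to fall to the minimum at the product end of the path. The step as drawn carries a reaction energy of -24.8 kcal/mol at B3LYP-D3(BJ)/def2-SVP in the gas phase, in electronic energy, between the minima at the two ends of the path.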